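`CC[C@:4]1(c2cccc(Cl)c2)[CH2:1][C:9](=O)[O:6]1`

The bonds to look at are C1-C4 and O6-C9, both in the ring of the starting lactone: `CC[C@:4]1(c2cccc(Cl)c2)[CH2:1][C:9](=O)[O:6]1>>CC[C:4](c1cccc(Cl)c1)=[O:6].O=[C:9]=[CH2:1]`. As drawn, from left to right, this step is a [2+2] cycloreversion of a beta-lactone to a ketene and a carbonyl compound. The step joins no two atoms that were unbonded; its work is two breaks and two changes of bond order. The starting material, `CC[C@:4]1(c2cccc(Cl)c2)[CH2:1][C:9](=O)[O:6]1`, holds a four-membered ring of C4, C1, C9 and O6. Of the four ring bonds, two break, and the other two, C1-C9 and C4-O6, are the ones that gain order. C9 is the lactone carbonyl carbon: it carries its own oxygen by a double bond and is joined to the ring oxygen O6 and to the ring methylene carbon C1. C1 carries two hydrogens beyond its two ring bonds. C4 carries no hydrogen: beside C1 and O6 it bears an ethyl group and an aryl ring with a chlorine at the meta position, and it is the one stereocentre of the molecule. The ethyl group and the aryl ring stay on C4 through the step, and the hydrogens stay on C1. C1-C4 breaks and O6-C9 breaks, and the ring opens into two molecules. C4-O6 rises to a double bond, and C4 now bears the ethyl group, the aryl ring and a carbonyl oxygen: this is the ketone `CCC(=O)c1cccc(Cl)c1`, which has no stereocentre. C1-C9 rises to a double bond, and C9 now bears two double bonds, one to the methylene end C1 and one to its own oxygen: this is ketene, `C=C=O`. The geometries come from B3LYP-D3(BJ)/def2-SVP; the barriers, electronic energies in the gas phase, count from the reactant at its lowest located minimum. At B3LYP/def2-SVP this step's barrier is 48.9 kcal/mol, at B3LYP-D3(BJ)/def2-SVP 48.4 kcal/mol: a move by -0.5 kcal/mol. Eight of ten of the 164 steps of its class computed alike show a move between -1.1 kcal/mol and 0.0 kcal/mol, with a median of -0.6 kcal/mol: this step lies inside that span. The barrier at B3LYP/def2-SVP with the class's median added came within 0.6 kcal/mol of the barrier at B3LYP-D3(BJ)/def2-SVP in eight of ten or more of these steps: allow for as much on a next step of the class. For this step the sum is 48.3 kcal/mol and the barrier at B3LYP-D3(BJ)/def2-SVP 48.4 kcal/mol: 0.1 kcal/mol apart, within the allowance; taken as it is, the barrier at B3LYP/def2-SVP misses that at B3LYP-D3(BJ)/def2-SVP by 0.5 kcal/mol; this step is itself among the 164 steps counted.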